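Which groups sit at the reacting atoms of `c1cc([C:10]#[N+:3][N-:8][C:2]2=[C:4]([CH3:5])CCC2)co1>>c1cc(/[CH:10]=[N:3]/[N:8]=[C:2]2/CCC[C:4]2=[CH2:5])co1`? A furan ring stands on C10, and the methyl carbon C5 stands on C4 of a cyclopentene ring.

The step drawn here, read from left to right, is a [1,6] shift of hydrogen from a methyl group, cis to the dipole on the far carbon of the vinyl group, to the nitrile carbon of an N-vinyl nitrile imine, giving an azine. This shift is one of two rival steps of this nitrile imine, and this calculation does not show it to beat the other, ring closure to a 4H-pyrazole.

What is the molecule on the left? It is the nitrile imine, neutral overall, with a formal plus charge on N3 and a formal minus charge on N8. C10 bears no hydrogen, while C5 bears three, H5 among them.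

What is the molecule on the right? It is the azine, with no formal charge on any atom. C10 bears one hydrogen, the former H5, and C5 is a methylene end with two.

Which bonds are new and which are gone? H5-C10 is the one new bond, and H5-C5 is the one that breaks.

What else differs between the two drawings? C5-C4 rises to a double bond, C4-C2 drops to a single bond, and C2-N8 rises to a double bond. N3-C10 is drawn triple on the left and double on the right.

In this class one molecule becomes another; energies, geometries and harmonic frequencies alike come from B3LYP-D3(BJ)/def2-SVP, gas phase; both reaction energies are differences between the reactant and the product, each at its lowest located minimum, product side less reactant side. This step's reaction energy: -20.4 kcal/mol in electronic energy, -19.9 kcal/mol with zero-point energy; the correction is +0.5 kcal/mol. Zero-point energy is what vibrations hold even at absolute zero, and the correction is its change from the reactant side to the product side; no molecule is gained or lost here, so the correction reflects stiffer or softer vibrations, not more or fewer of them. For the 17,607 computed steps of whatever class in which one molecule becomes another, the largest with 26 non-hydrogen atoms, the corrections have their median at 0.0 kcal/mol; -0.9 kcal/mol to +1.9 kcal/mol holds four in five; a step of an unknown class can go by the rule by the count of molecules: its electronic reaction energy alone, with a margin of 1.9 kcal/mol. In this one class 99 steps are counted: median correction +0.7 kcal/mol, four fifths of them between +0.3 kcal/mol and +1.0 kcal/mol; this step's own correction lies inside that range. On a further step of the class the estimate of the reaction energy with zero-point energy is its electronic reaction energy plus 0.7 kcal/mol, with a margin of 0.4 kcal/mol (how far that range reaches from its median: at least four in five of the counted steps stay within that margin); such a margin covers the correction alone and says nothing of how accurate either reaction energy is; the class's margin, 0.4 kcal/mol, is more than half of its median correction's 0.7 kcal/mol: the class's rule tells the sign of the correction rather than its size. This step by the count of molecules: -20.4 kcal/mol unchanged, against -19.9 kcal/mol from the calculation, a gap of 0.5 kcal/mol, inside the count's margin of 1.9 kcal/mol. With the class's median instead, -20.4 kcal/mol plus 0.7 kcal/mol makes -19.7 kcal/mol, 0.2 kcal/mol away from the computed -19.9 kcal/mol, inside the class's margin of 0.4 kcal/mol; here the class's rule comes nearer.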